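Bonds to make and break in `c1ccc([C:3]#[CH:7])nc1.C[S:5][OH:2]>>C[S@@:5](/[CH:7]=[CH:3]/c1ccccn1)=[O:2]`: O2-H2 breaks as H2 crosses from the oxygen to C3, where C3-H2 forms, and C7-S5 forms between the sulfur and the end of the alkyne, all in the same step as drawn. Now the partners. The alkyne is a pyridine with an ethynyl group on the ring carbon next to the ring nitrogen: C3 is the inner alkyne carbon, bonded straight to that ring carbon, and C7 is the terminal carbon, with one hydrogen on it. The other molecule is methanesulfenic acid: S5 carries the methyl group and O2, and O2 carries H2. C3-C7 starts as the triple bond and drops to a double bond, and O2-S5 rises from a single to a double bond. New in the product: C3 now bears the former H2 beside the ring, C7 bears S5 beside its own hydrogen, with S5 and the ring on opposite sides of the double bond, and S5 is a sulfoxide sulfur, with the methyl group, C7 and O2 on it.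

We have computed 43 reactions of this reaction's class ourselves and counted them into a card (the numbers of one class's reactions, counted together); as drawn, each of them is a syn addition of a sulfenic acid to an alkyne over five centres, giving the vinyl sulfoxide; without exception they pair a terminal alkyne with methanesulfenic acid or another sulfenic acid; where a reaction has more than one path, the card counts the one that forms the new stereogenic double bond in the (E) form. From member to member of the card the group on the triple bond and the group on the sulfur of a sulfenic acid change; as drawn they differ in nothing else. All energies here are electronic, at ωB97M-V/def2-TZVP//B3LYP-D3(BJ)/def2-SVP in the gas phase, and a barrier is measured from the separated molecules. 14.5 kcal/mol is the card's median barrier, and 9.9 kcal/mol to 17.8 kcal/mol holds eight of ten of its barriers. The card checks itself: one member is left out and estimated by the median of the rest, and so each in turn; the mean miss is 2.6 kcal/mol, and for 42% of the members the estimate comes within two kcal/mol. For this reaction, left out of the count, the card says 14.6 kcal/mol. Calculated, this reaction's barrier is 13.5 kcal/mol. This barrier lies inside the span in which eight of ten of the card's barriers lie. By 1.1 kcal/mol the estimate is too high: a miss smaller than the card's mean error, 2.6 kcal/mol. At the saddle point, C3-H2: between 1.41 Å and 1.57 Å in eight of ten of the card's reactions, 1.49 Å by the card's estimate, 1.48 Å in the calculation; C7-S5: between 2.28 Å and 2.38 Å in eight of ten of the card's reactions, 2.33 Å by the card's estimate, 2.31 Å in the calculation; O2-H2: between 1.09 Å and 1.19 Å in eight of ten of the card's reactions, 1.14 Å by the card's estimate, 1.14 Å in the calculation.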